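In `C[C:4](N)=[O:3].[H]/N=[CH:8]/[CH2:6]N>>[H]/N=[CH:8]/[O:3][C:4](C)(N)[CH2:6]N`, the carbonyl carbon C4 of acetamide carries a methyl group and an amino group beside its double bond to O3. The second molecule is an imine that also holds a primary amine: its imine carbon C8 bears one hydrogen and a double bond to a nitrogen with one hydrogen, and C8 is joined to the methylene carbon C6, which bears the amino group. The steps classed with this one are steps that start from two molecules, taken from a public data set and computed anew; they share one pattern of bonds with it: a carbon-carbon bond forms, a carbon-oxygen bond forms, a carbon-carbon bond breaks and a carbon-oxygen double bond becomes a single bond. For the class it counts which bonds change and which of them share an atom, nothing else in the molecules; no member has more than 10 non-hydrogen atoms. The carbon-carbon bond that forms here is C6-C4, between the methylene carbon of the imine and the amide carbon; the carbon-oxygen bond that forms is C8-O3, between the imine carbon and the amide oxygen. C6-C8, the single bond that links the two carbons of the imine, breaks, and C4-O3 drops to a single bond. At the saddle point the reacting atoms C4, O3, C8 and C6 form a ring of four atoms. In the product, C4 is a saturated carbon bearing four different substituents: methyl, amino, aminomethyl and the oxygen O3, which links it to C8. Barriers from the separated molecules, in electronic energy, in the gas phase, on geometries optimised at B3LYP-D3(BJ)/def2-SVP. The barrier of this step: 85.4 kcal/mol at B3LYP/def2-SVP; 78.4 kcal/mol at B3LYP-D3(BJ)/def2-SVP; the move, -7.0 kcal/mol. The 73 steps of its class computed alike show -5.4 kcal/mol in the median for that change, eight of ten between -7.3 kcal/mol and -4.3 kcal/mol: this step lies inside that span. Take the barrier at B3LYP/def2-SVP of a next step computed alike and add the median of its class; the barrier at B3LYP-D3(BJ)/def2-SVP should lie within 1.9 kcal/mol of that: the sum lay that near in eight of ten or more of the steps counted. If nothing is added, this step's barrier at B3LYP/def2-SVP is 7.0 kcal/mol off the one at B3LYP-D3(BJ)/def2-SVP; the sum with the median, 80.0 kcal/mol, is 1.6 kcal/mol off, within the allowance. The 73 steps counted include this step.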